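Look at `[CH2:2]=[CH:4][O:7][CH2:6]/[CH:1]=[CH:8]/F` as drawn. An oxygen, O7, links a vinyl group (C4 and C2) to an allyl chain (C6, C1 and C8), and a fluorine sits on C8, the outer alkene carbon of that chain. To reach `[CH2:6]=[CH:1][C@H:8](F)[CH2:2][CH:4]=[O:7]`, the bond C2-C8 forms and the bond O7-C6 breaks. C4-O7 rises to a double bond, the aldehyde, and C6-C1 rises to a double bond, the new terminal alkene. C2-C4 drops to a single bond, and C1-C8 drops to a single bond. The reacting atoms form a ring of six at the transition state, and the shape studied is the boat.

From the structures alone, the forecaster reasoned that the unsubstituted ether in the chair shape would be the reference point. It expected the boat to cost extra because of eclipsing along the forming and breaking bonds. The forecaster thought that fluorine on C8 should make this carbon a poorer partner for C2, so the climb would go up somewhat. For the reaction energy, the forecaster argued that making a carbonyl group should pay well. It expected fluorine to be happier on a saturated carbon, while it thought that giving up the disubstituted alkene would work against this.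

A convention comes before any figure: energies are given in electronic energy at ωB97M-V/def2-TZVP//B3LYP-D3(BJ)/def2-SVP in the gas phase, unless something else is named, and a barrier is counted from the reactant at its lowest located minimum. For the boat saddle point the calculation gives a barrier of 37.5 kcal/mol in electronic energy above the reactant at its lowest located minimum at ωB97M-V/def2-TZVP//B3LYP-D3(BJ)/def2-SVP in the gas phase. On the height of the climb, the blind forecast of 33.5 kcal/mol for the barrier in electronic energy above the reactant at its lowest located minimum at ωB97M-V/def2-TZVP//B3LYP-D3(BJ)/def2-SVP in the gas phase lies 4.0 kcal/mol under the calculated value. The blind forecast of -21.0 kcal/mol for the reaction energy in electronic energy between the separate, relaxed molecules of the two sides at ωB97M-V/def2-TZVP//B3LYP-D3(BJ)/def2-SVP in the gas phase lies 2.3 kcal/mol under the calculated value.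

Next, the kind of energy. With vibrations counted, going from electronic energy to electronic energy with zero-point energy at B3LYP-D3(BJ)/def2-SVP in the gas phase lowers the barrier, counted from the reactant at its lowest located minimum, by 1.7 kcal/mol. One step on, going from electronic energy to enthalpy at B3LYP-D3(BJ)/def2-SVP in the gas phase lowers the barrier, counted from the reactant at its lowest located minimum, by 2.0 kcal/mol. As for harmonic free energy, going from electronic energy to free energy (harmonic, 1 atm) at B3LYP-D3(BJ)/def2-SVP in the gas phase moves the barrier, counted from the reactant at its lowest located minimum, by 0.9 kcal/mol, which counts as about the same. The treatment after Grimme lets each vibration's entropy lie between that of a harmonic oscillator and that of a free rotor, the softer the vibration the closer to the rotor, while zero-point energy and enthalpy stay harmonic. Handled this way, the step has a barrier of 36.5 kcal/mol in free energy (low modes after Grimme, 1 atm) above the reactant at its lowest located minimum at ωB97M-V/def2-TZVP//B3LYP-D3(BJ)/def2-SVP in the gas phase, and the other standard state leaves a barrier of 36.5 kcal/mol in free energy (low modes after Grimme, 1 M) above the reactant at its lowest located minimum at ωB97M-V/def2-TZVP//B3LYP-D3(BJ)/def2-SVP in the gas phase.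

Then the method: on the geometries optimised at B3LYP-D3(BJ)/def2-SVP, the saddle point's and those of the minima on both sides, the barrier in electronic energy above the reactant at its lowest located minimum in the gas phase comes to 31.8 kcal/mol at B3LYP-D3(BJ)/def2-SVP, 30.0 kcal/mol at B3LYP-D3(BJ)/def2-TZVP, 38.8 kcal/mol at M06-2X/6-31G(d), 36.6 kcal/mol at ωB97X-D/6-311+G(d,p) and 37.5 kcal/mol at ωB97M-V/def2-TZVP. Against the geometry's own method, set against B3LYP-D3(BJ)/def2-SVP, M06-2X/6-31G(d)//B3LYP-D3(BJ)/def2-SVP raises the barrier, counted from the reactant at its lowest located minimum, by 7.0 kcal/mol, both in electronic energy in the gas phase.

The medium remains. In the polar case, going from the gas phase to the SMD (solvation model based on density) continuum model of acetonitrile at B3LYP-D3(BJ)/def2-SVP, in electronic energy, lowers the barrier, counted from the reactant at its lowest located minimum, by 1.8 kcal/mol. For the other solvent, going from the gas phase to the SMD (solvation model based on density) continuum model of toluene at B3LYP-D3(BJ)/def2-SVP, in electronic energy, lowers the barrier, counted from the reactant at its lowest located minimum, by 1.2 kcal/mol.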